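How far apart do two calculations put the barrier of this step, and what should I allow for on the next step of its kind?

Let us start from the drawing: `O=[N+]([O-])c1cccc(-[c:2]2[n:10][n:4][cH:6][n:11][n:9]2)c1.C[C:7]#[CH:3]>>C[C:7]1=[CH:3][C@@H:6]2[N:4]=[N:10][C@@:2]1(c1cccc([N+](=O)[O-])c1)[N:9]=[N:11]2`.

As drawn, from left to right, this step is a Diels-Alder reaction of an azine with an alkyne.

The first molecule has a six-membered ring of two carbons and four nitrogens, running C2, N10, N4, C6, N11, N9 and back to C2. C2 carries a phenyl ring with a nitro group in the meta position, and its neighbours in the ring are N9 and N10. C6 carries a hydrogen, and its neighbours in the ring are N4 and N11. The second molecule is propyne. Its triple bond joins C7, which carries a methyl group, to C3, which carries a hydrogen.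

Two bonds form. C2-C7 joins the ring carbon with the aryl group to the alkyne carbon with the methyl group, and C6-C3 joins the ring carbon with the hydrogen to the alkyne carbon with the hydrogen. C7-C3 drops to a double bond. In the old ring, C2-N9, C2-N10, N11-C6 and N4-C6 each drops to a single bond, while N9-N11 and N10-N4 each rises to a double bond.

The product is bicyclic: C2 and C6 are bridgeheads, joined by three two-atom bridges. C2 now bears the nitrophenyl group, N9, N10 and C7; C6 bears its hydrogen, N4, N11 and C3.

Gas phase, electronic energies, barriers from the separated molecules; the geometries come from B3LYP-D3(BJ)/def2-SVP. This step's barrier reads 22.3 kcal/mol at B3LYP/def2-SVP and 12.7 kcal/mol at B3LYP-D3(BJ)/def2-SVP, a move by -9.6 kcal/mol. The 182 steps of its class computed alike show -9.1 kcal/mol in the median for that change, eight of ten between -10.9 kcal/mol and -7.2 kcal/mol: this step lies inside that span. For a next step computed alike, put the B3LYP-D3(BJ)/def2-SVP barrier at the B3LYP/def2-SVP barrier plus the class's median, allowance 1.9 kcal/mol: eight of ten or more of the steps counted came within the allowance. If nothing is added, this step's barrier at B3LYP/def2-SVP is 9.6 kcal/mol off the one at B3LYP-D3(BJ)/def2-SVP; the sum with the median, 13.2 kcal/mol, is 0.5 kcal/mol off, within the allowance. This step is itself among the 182 steps counted.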